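What happens, bond by bond, along the path of `C[O:2][CH:4](O)/[C:3](N)=[CH:6]\C>>C[O:2][CH:6](C)/[C:3](N)=[CH:4]/O`?

Start at the reactant end, with `C/[CH:6]=[C:3](/N)[CH:4](O)[O:2]C`. O2 carries a methyl group and is bonded to C4. C4 also bears a hydroxyl group and is joined to C3. C3 bears an amino group and is double-bonded to C6, and C6 bears a methyl group. The drawing holds no bond between O2 and C6.

Now read the other side, `C[O:2][CH:6](C)/[C:3](N)=[CH:4]/O`. O2, still carrying its methyl group, is bonded to C6. C4 keeps its hydroxyl group, C6 keeps its methyl group, and C3 keeps its amino group. The methoxy group has therefore moved from C4 to C6, across C3.

Four bonds change. C6-O2 forms and C4-O2 breaks. C3-C6 drops to a single bond, and C4-C3 rises to a double bond. At the transition state the reacting atoms O2, C4, C3 and C6 form a ring of four atoms. The drawings leave two matters open: where the transition state lies on the path, and in which order the two bonds to O2 change.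

Barriers are counted from the minimum at the reactant end of the path; unless something else is named they are given in electronic energy, in the gas phase, at B3LYP-D3(BJ)/def2-SVP. Throughout, the bond orders are of Wiberg's kind, in the IAO basis.

The atoms to watch are O2 and its two carbon partners, with C4-O2 the bond in place and C6-O2 the bond to come. At 1% of the stretch of the path in which the bonds change the electronic energy at B3LYP-D3(BJ)/def2-SVP in the gas phase is 26.6 kcal/mol above the minimum at the reactant end of the path, with C6-O2 at 2.68 Å (bond order 0.02), C4-O2 at 1.55 Å (0.86).

Where does the transition state lie? The transition state lies at 53% of the stretch of the path in which the bonds change. And how do C6-O2 and C4-O2 stand there? At 53% of the stretch of the path in which the bonds change the electronic energy at B3LYP-D3(BJ)/def2-SVP in the gas phase is 63.0 kcal/mol above the minimum at the reactant end of the path, with C6-O2 at 2.32 Å (bond order 0.30), C4-O2 at 2.29 Å (0.29).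

The climb to this saddle point comes to a barrier of 63.0 kcal/mol in electronic energy above the minimum at the reactant end of the path at B3LYP-D3(BJ)/def2-SVP in the gas phase. Beside it stands a barrier of 68.8 kcal/mol in electronic energy above the minimum at the reactant end of the path at ωB97M-V/def2-TZVP//B3LYP-D3(BJ)/def2-SVP in the gas phase.

How far have the bond changes come at the transition state, taken as a set? Judged by how far the bond changes have come at the transition state, 50% on average (under 40% early, over 60% late), the transition state is central; the per cent of the stretch says where it lies on the way, which is another measure.

Do C4-O2 and C6-O2 change together or one after the other? Along the path C6-O2 lags behind C4-O2. Where on the stretch does each of the two reach its midpoint? C4-O2 is half changed at 33% of the stretch of the path in which the bonds change, and C6-O2 is half changed at 70% of that stretch. In its overall form, the path runs in one stage.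

The last atoms to look at are again O2 with C6 and C4, now with C6-O2 as the bond to read off. At 98% of the stretch of the path in which the bonds change the electronic energy at B3LYP-D3(BJ)/def2-SVP in the gas phase is 34.0 kcal/mol above the minimum at the reactant end of the path, with C6-O2 at 1.54 Å (bond order 0.86), C4-O2 at 2.42 Å (0.03). At 98% of that stretch the path is not yet at its end: the energy there lies 30.4 kcal/mol above the minimum at the product end of the path. The calculation gives a reaction energy of 3.6 kcal/mol in electronic energy between the minima at the two ends of the path at B3LYP-D3(BJ)/def2-SVP in the gas phase.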